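`C=[CH:8][C:6](=O)C/[C:7](C)=[CH:5]/N`

I start with the ring in which the bonds change. At the saddle point the reacting atoms C5, C7, C6 and C8 form a ring of four atoms. I want to see what each of them does.

The reactant is `C=[CH:8][C:6](=O)C/[C:7](C)=[CH:5]/N`. C6 is the carbonyl carbon. It carries the vinyl group through C8. A methylene group links C6 to C7. C7 bears a methyl group and is doubly bonded to C5. C5 bears the amino group.

The product is `C=[CH:8][CH:5](N)[C:7]1(C)C[C:6]1=O`. Now I go bond by bond. C6-C7 forms. With the methylene bridge already in place, this closes a three-membered ring that holds the carbonyl carbon. C6-C8 breaks. The vinyl group leaves the carbonyl carbon. C5-C8 forms. The vinyl group lands on the carbon that bears the amino group. C7-C5 drops to a single bond. Two bonds form and one breaks, all in the same step.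

That is the step as the structures draw it. Now the questions. How high is the barrier? What does each level give for it when the structures are kept? What does the dispersion term do?

One convention before any energy: the level is B3LYP-D3(BJ)/def2-SVP in the gas phase and the energies are given in electronic energy, unless something else is named; a barrier is counted from the minimum at the reactant end of the path.

I take the barrier at every level in one go: keeping the structures of the saddle point and of the minima on both sides as B3LYP-D3(BJ)/def2-SVP gave them, the barrier in electronic energy above the minimum at the reactant end of the path in the gas phase is 83.4 kcal/mol at B3LYP-D3(BJ)/def2-SVP, 84.6 kcal/mol at B3LYP/def2-SVP and 82.5 kcal/mol at M06-2X/def2-TZVP.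

Two of these levels carry the same name apart from the dispersion term. I single that term out: at B3LYP-D3(BJ)/def2-SVP, in electronic energy, the D3(BJ) dispersion term lowers the barrier, counted from the minimum at the reactant end of the path, by 1.2 kcal/mol.

Then the third level, set against the geometry's own: going from B3LYP-D3(BJ)/def2-SVP to M06-2X/def2-TZVP//B3LYP-D3(BJ)/def2-SVP, in electronic energy in the gas phase, moves the barrier, counted from the minimum at the reactant end of the path, by 0.9 kcal/mol, which counts as about the same.

One quantity is left, the energy between the two ends. For the geometry's own level the calculation finds a reaction energy of 29.7 kcal/mol in electronic energy between the minima at the two ends of the path at B3LYP-D3(BJ)/def2-SVP in the gas phase. The single points of the second level yield a reaction energy of 31.0 kcal/mol in electronic energy between the minima at the two ends of the path at B3LYP/def2-SVP//B3LYP-D3(BJ)/def2-SVP in the gas phase. For the third level I note a reaction energy of 26.4 kcal/mol in electronic energy between the minima at the two ends of the path at M06-2X/def2-TZVP//B3LYP-D3(BJ)/def2-SVP in the gas phase.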